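The ring of atoms in which the bonds change belongs to the step `C[C@:7](O)([O:6]O)[CH:9](O)[OH:5]>>C[C:7](O)([OH:5])[C@@H:9](O)[O:6]O`, and at the saddle point it holds four atoms: C7, O6, C9 and O5. This step is classed by the bonds that change in it: two carbon-oxygen bonds form and two carbon-oxygen bonds break; the other members are steps that start from one molecule, taken from two public data sets and computed anew, that share this pattern. Of a structure only the changing bonds, and which of them have an atom in common, decide on membership; 9 non-hydrogen atoms is the largest member's size.

The reactant is a neutral chain of three carbon atoms in which every bond is drawn single. C7 bears the methyl group, a hydroxyl group and a hydroperoxy group, and with these and its bond to C9 it is a stereocentre as drawn. The hydroperoxy group is attached through O6, and the outer oxygen of that group carries the hydrogen. C9 bears one hydrogen and two hydroxyl groups, and O5 is the oxygen of one of these. No atom in the drawing carries a formal charge.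

In this step C7-O6 breaks and C9-O5 breaks, while C7-O5 forms and C9-O6 forms. The product has O5 as a new hydroxyl group on C7, which now bears two hydroxyl groups and is no stereocentre. The new bond from O6 places the hydroperoxy group on C9, which now bears that group, one hydroxyl group and one hydrogen, and is the stereocentre as drawn.

In this class one molecule passes through the saddle point; level, geometries and harmonic frequencies: B3LYP-D3(BJ)/def2-SVP; an ideal gas, 298.15 K, 1 atm; barriers count from the minimum at the reactant end of the path. From electronic to Gibbs free energy a barrier adds three changes: zero-point energy, thermal enthalpy, and entropy times minus the temperature. A correction of -2.8 kcal/mol leads from this step's barrier of 66.6 kcal/mol in electronic energy to 63.8 kcal/mol in free energy. Among 127 steps of this class the correction runs from -4.9 kcal/mol to -2.6 kcal/mol in four cases of five, with -3.5 kcal/mol as its median; the step told here lies inside that range. On a further step of the class take 3.5 kcal/mol off the electronic barrier and keep a margin of 1.4 kcal/mol: that held in at least four of five counted steps. Here: 63.1 kcal/mol with the median correction, 63.8 kcal/mol by the calculation: 0.7 kcal/mol apart, inside the margin.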